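I start with what is drawn. One partner is `C[N-:7][N+:1]#[C:6]C(F)(F)F`. It is a chain of three reacting atoms: N7, N1 and C6. N7 carries a methyl group and a formal negative charge. N1 sits in the middle with a formal positive charge. C6 carries the trifluoromethyl group. The other partner is `O=[N+]([O-])[CH:2]=[CH2:9]`. Here C2 bears the nitro group and one hydrogen, and C9 is a plain methylene end.

Now the product, `C[N:7]1[N:1]=[C:6](C(F)(F)F)[C@H:2]([N+](=O)[O-])[CH2:9]1`. I trace its ring: N7, N1, C6, C2, C9, and round again to N7. That gives me the two new bonds. C6-C2 forms. N7-C9 forms. The carbon with the trifluoromethyl group ends up next to the carbon with the nitro group, and the methylated nitrogen is joined to the methylene end. The rest is bookkeeping. C6-N1 is drawn triple at the start and double in the product. C2-C9 drops to a single bond. Both formal charges are gone in the product.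

The reacting atoms close a ring of five at the transition state. What is open? How high is the barrier? Where on the path does the transition state lie? Do the two new bonds change together or one after the other? How do the atoms stand at the product end?

I need conventions before any number. For what follows, energies are given in electronic energy at B3LYP-D3(BJ)/def2-SVP in the gas phase, unless something else is named, and a barrier is counted from the complex of the two partners. Also, the bond orders are of Wiberg's kind, in the IAO basis and the charges are IAO charges.

I begin at the reactant end and watch the two gaps, carbon to carbon and nitrogen to carbon. In the calculation, at 24% of the stretch of the path in which the bonds change the electronic energy at B3LYP-D3(BJ)/def2-SVP in the gas phase is 4.8 kcal/mol above the complex of the two partners, with C6-C2 at 2.49 Å (bond order 0.13), N7-C9 at 2.43 Å (0.16).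

Next I want the top of the path. The calculation finds that the transition state lies at 35% of the stretch of the path in which the bonds change. As for its character, judged by how far the bond changes have come, the transition state is early. The height of the climb comes out as a barrier of 5.5 kcal/mol in electronic energy above the complex of the two partners at B3LYP-D3(BJ)/def2-SVP in the gas phase. With the energy recomputed on the same geometry, I get a barrier of 7.9 kcal/mol in electronic energy above the complex of the two partners at ωB97M-V/def2-TZVP//B3LYP-D3(BJ)/def2-SVP in the gas phase.

Now the question of order. I have two different bonds, each with its own neighbours. Which of them moves when? On that, along the path N7-C9 and C6-C2 change together. And for the path as a whole, the path runs in one stage.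

Last stop, the product end. I look at the same two contacts again and at the energy there. The computed path shows that at 98% of the stretch of the path in which the bonds change the electronic energy at B3LYP-D3(BJ)/def2-SVP in the gas phase is 44.6 kcal/mol below the complex of the two partners, with C6-C2 at 1.67 Å (bond order 0.92), N7-C9 at 1.57 Å (0.92).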